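The bonds to be made and broken can be read off the reaction as drawn, `FC(F)(F)[CH:7]=[CH2:10].Fc1ccc([C:3](=[O:2])[O:6][OH:9])cc1>>FC(F)(F)[C@H:7]1[CH2:10][O:9]1.Fc1ccc([C:3]([OH:2])=[O:6])cc1`: C10-O9 and C7-O9 form, H9-O2 forms, and O9-H9 and O9-O6 break. Three further bonds change without being made or broken: C10-C7 drops to a single bond, C3-O2 drops to a single bond, and O6-C3 rises to a double bond. In `FC(F)(F)[C@H:7]1[CH2:10][O:9]1`, O9 closes a ring of three atoms with C7 and C10, and the trifluoromethyl group stays on C7. H9 ends on O2 in `O=C(O)c1ccc(F)cc1`, the acid that remains of `O=C(OO)c1ccc(F)cc1`.

The step drawn here, read from left to right, is an epoxidation of an alkene by a peracid (the Prilezhaev reaction).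

How high does the saddle point of this step lie, and what is the energy of the two products against the two reactants? The saddle point and the minima on both sides were optimised at B3LYP-D3(BJ)/def2-SVP. The level is B3LYP-D3(BJ)/def2-SVP in the gas phase and the energies are given in electronic energy, unless something else is named; a barrier is counted from the separated molecules. For the climb, the calculation gives a barrier of 17.8 kcal/mol at B3LYP-D3(BJ)/def2-SVP in the gas phase, in electronic energy, above the separated molecules. For the whole step it yields a reaction energy of -47.4 kcal/mol at B3LYP-D3(BJ)/def2-SVP in the gas phase, in electronic energy, between the separate, relaxed molecules of the two sides.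

How far do these two numbers differ from level to level?

What does an exchange of the basis set alone give, with B3LYP-D3(BJ)/6-31G(d)? This single point on those optimised structures yields a barrier of 15.9 kcal/mol at B3LYP-D3(BJ)/6-31G(d)//B3LYP-D3(BJ)/def2-SVP in the gas phase, in electronic energy, above the separated molecules. Going from B3LYP-D3(BJ)/def2-SVP to B3LYP-D3(BJ)/6-31G(d)//B3LYP-D3(BJ)/def2-SVP, in electronic energy in the gas phase, lowers the barrier, counted from the separated molecules, by 1.9 kcal/mol. The step as a whole comes out with a reaction energy of -45.8 kcal/mol at B3LYP-D3(BJ)/6-31G(d)//B3LYP-D3(BJ)/def2-SVP in the gas phase, in electronic energy, between the separate, relaxed molecules of the two sides.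

What of another functional on that same basis set, M06-2X/6-31G(d)? Here the saddle point carries a barrier of 30.1 kcal/mol at M06-2X/6-31G(d)//B3LYP-D3(BJ)/def2-SVP in the gas phase, in electronic energy, above the separated molecules. Going from B3LYP-D3(BJ)/def2-SVP to M06-2X/6-31G(d)//B3LYP-D3(BJ)/def2-SVP, in electronic energy in the gas phase, raises the barrier, counted from the separated molecules, by 12.3 kcal/mol. The two sides of the reaction are separated by a reaction energy of -53.5 kcal/mol at M06-2X/6-31G(d)//B3LYP-D3(BJ)/def2-SVP in the gas phase, in electronic energy, between the separate, relaxed molecules of the two sides.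

And the same functional on a third basis set, M06-2X/def2-TZVP? This single point returns a barrier of 33.2 kcal/mol at M06-2X/def2-TZVP//B3LYP-D3(BJ)/def2-SVP in the gas phase, in electronic energy, above the separated molecules. Going from B3LYP-D3(BJ)/def2-SVP to M06-2X/def2-TZVP//B3LYP-D3(BJ)/def2-SVP, in electronic energy in the gas phase, raises the barrier, counted from the separated molecules, by 15.4 kcal/mol. For the step as a whole it returns a reaction energy of -52.6 kcal/mol at M06-2X/def2-TZVP//B3LYP-D3(BJ)/def2-SVP in the gas phase, in electronic energy, between the separate, relaxed molecules of the two sides.

One functional remains, on the basis set of the optimisation: what does ωB97X-D/def2-SVP give? The saddle point now carries a barrier of 27.4 kcal/mol at ωB97X-D/def2-SVP//B3LYP-D3(BJ)/def2-SVP in the gas phase, in electronic energy, above the separated molecules. Going from B3LYP-D3(BJ)/def2-SVP to ωB97X-D/def2-SVP//B3LYP-D3(BJ)/def2-SVP, in electronic energy in the gas phase, raises the barrier, counted from the separated molecules, by 9.6 kcal/mol. The two sides of the reaction stand apart by a reaction energy of -53.1 kcal/mol at ωB97X-D/def2-SVP//B3LYP-D3(BJ)/def2-SVP in the gas phase, in electronic energy, between the separate, relaxed molecules of the two sides. Outside that comparison, ωB97M-V/def2-TZVP, which benchmarks usually find more accurate, gives this step a barrier of 29.1 kcal/mol on the same geometries. ωB97M-V/def2-TZVP also gives this step a reaction energy of -48.8 kcal/mol, though there it is not clearly the better level.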